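The bonds to be made and broken are read off the labelled atoms of this drawing: `C[Si](C)(C)c1ccc(-[c:1]2[n:2][s:8][c:4](=O)[o:7]2)cc1>>C[Si](C)(C)c1ccc([C:1]#[N+:2][S-:8])cc1.O=[C:4]=[O:7]`. The step drawn here, read from left to right, is a loss of carbon dioxide from a 1,3,4-oxathiazol-2-one to a nitrile sulfide.

The two bonds that break are C1-O7 and S8-C4, and the right-hand side holds no new bond between atoms that were unbonded on the left. The starting molecule `C[Si](C)(C)c1ccc(-[c:1]2[n:2][s:8][c:4](=O)[o:7]2)cc1` is a benzene ring with two groups para to each other: a trimethylsilyl group, which is a silicon atom with three methyl groups, and a five-membered heterocycle. That heterocycle holds two carbons, one nitrogen, one sulfur and one oxygen. C1 is bonded to N2, N2 to S8, S8 to C4, C4 to O7 and O7 back to C1. C1 is the ring carbon that carries the benzene ring, and C4 carries a carbonyl oxygen outside the ring, an atom with no label. None of the five ring atoms bears a hydrogen. One product is the nitrile sulfide `C[Si](C)(C)c1ccc([C:1]#[N+:2][S-:8])cc1`, where the benzene ring carries the chain C1, N2, S8. C1-N2 is drawn there as a triple bond, N2 has a formal plus charge, and S8 has a formal minus charge and is bonded to N2 alone. The other product is carbon dioxide, `O=[C:4]=[O:7]`. C4 is its central carbon, with O7 on one side and the carbonyl oxygen on the other, each drawn with a double bond.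

The comparison is of electronic energies in the gas phase; the geometries come from B3LYP-D3(BJ)/def2-SVP and stay the same at both levels; a reaction energy is the difference between the separate, relaxed molecules of the two sides. This step's reaction energy reads 14.4 kcal/mol at B3LYP-D3(BJ)/def2-SVP and 21.7 kcal/mol at ωB97M-V/def2-TZVP, a shift of +7.3 kcal/mol. Over 261 counted steps of this class, the median shift is +7.5 kcal/mol and eight of ten fall between +6.1 kcal/mol and +9.0 kcal/mol; among those counted, this step lies inside that span. With a further step of this class in hand, the reaction energy at ωB97M-V/def2-TZVP is estimated as the one at B3LYP-D3(BJ)/def2-SVP plus 7.5 kcal/mol, allowing 1.5 kcal/mol, as far as that span reaches from the median; it is the shift's spread that the margin measures: how near either level comes to the true value is another matter. Applied to this step, the rule turns 14.4 kcal/mol into 21.9 kcal/mol (plus 7.5 kcal/mol); the calculation at ωB97M-V/def2-TZVP has 21.7 kcal/mol, a gap of 0.2 kcal/mol, inside the margin.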